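What is the barrier of this step, and what margin do I keep for a further step of its class: `FC(F)(F)[C:9]1=[C:3](C(F)(F)F)[C@:8]2(c3ccco3)O[C@H:1]1[CH:5]=[CH:2]2>>FC(F)(F)[C:9]#[C:3]C(F)(F)F.c1coc(-[c:8]2o[cH:1][cH:5][cH:2]2)c1`?

Start with the groups on the reacting atoms. C3 and C9 each carry a trifluoromethyl group, C8 carries a furan ring, joined through the ring carbon next to that ring's oxygen, and C1 carries one hydrogen. As drawn, from left to right, this step is a retro-Diels-Alder loss of an alkyne from a 7-oxanorbornadiene to a furan.

Now take the reactant as a bicycle, with C8 and C1 as its two bridgeheads. Three bridges join them: a lone oxygen atom, the pair C2 and C5 with a double bond between them, and the pair C3 and C9, also joined by a double bond. C8 is bonded to C3, to C2 and to the bridging oxygen. C1 is bonded to C9, to C5 and to that same oxygen. Each bridgehead is a saturated carbon.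

Two bonds break: C8-C3 and C1-C9. The pair C3 and C9 leaves as a molecule of its own, an alkyne with a triple bond C9-C3 and a trifluoromethyl group on each end. In the five-membered ring that holds the oxygen, C8-C2 and C5-C1 rise to double bonds, and C2-C5 drops to a single bond. That ring is the new furan, with C8 bearing the furan ring and C1 bearing its hydrogen, and the second product is two furan rings joined by a single bond.

One level throughout, B3LYP-D3(BJ)/def2-SVP, geometries and harmonic frequencies included; 298.15 K, an ideal gas at 1 atm; in this class one molecule passes through the saddle point; each barrier is taken from the reactant at its lowest located minimum. Three terms lead from the electronic barrier to the free energy of activation: zero-point energy, thermal enthalpy, and minus the temperature times the entropy, each as a change. This step's barrier goes from 27.8 kcal/mol in electronic energy to 24.6 kcal/mol in free energy: by -3.2 kcal/mol. A lone molecule gives up neither its translation nor much of its rotation on the way up, so the entropy term stays small: -1.7 kcal/mol. -3.8 kcal/mol is the median correction over 222 of the class's steps, and -4.3 kcal/mol to -3.0 kcal/mol holds four in five of them; the step told here lies inside that range. The rule to carry over: electronic barrier less 3.8 kcal/mol gives the barrier in free energy, within 0.8 kcal/mol for at least four in five counted steps. The rule's answer for this step is 24.0 kcal/mol, the calculated barrier 24.6 kcal/mol; they part by 0.6 kcal/mol: inside the margin. B3LYP-D3(BJ)/def2-SVP puts this step's electronic barrier too low: on the same geometries ωB97M-V/def2-TZVP gives 35.5 kcal/mol.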